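`N[CH:3]=[O:11].C[C:6](=[CH2:8])[NH2:12]>>[H]/[N:12]=[C:6](\C)[CH2:8][CH:3](N)[OH:11]` is the first reaction and `C[C-:9]=[N+:13]=[O:4].C[C-:10]=[N+:15]=[O:1]>>C[C:9]1=[N:13][O:4][C:10](C)=[N:15][O:1]1` is the second. Does the gap between the barrier of the addition of an enamine to formamide, in which a hydrogen passes from nitrogen to oxygen, and the barrier of the joining of two nitrile oxide molecules to a ring move on the way from electronic energy to free energy?

The first reaction starts from two different molecules. One is formamide, `N[CH:3]=[O:11]`: the carbonyl carbon C3 carries one hydrogen and an amino group and is doubly bonded to the oxygen O11. The other is an enamine, `C[C:6](=[CH2:8])[NH2:12]`: the carbon C6 carries a methyl group, a double bond to the terminal methylene carbon C8, and the amino nitrogen N12, one of whose two hydrogens is H12. Two bonds form. C3-C8 forms between the carbonyl carbon and the methylene end of the enamine, and O11-H12 forms between the carbonyl oxygen and the amino hydrogen. One bond breaks: N12-H12 breaks, and the nitrogen keeps one hydrogen. The three remaining bonds of the reacting frame change their drawn multiplicity. C8-C6 drops to a single bond, C6-N12 rises to a double bond, and C3-O11 drops to a single bond. The atoms C3, C8, C6, N12, H12 and O11 form a ring of six at the transition state. The product `[H]/[N:12]=[C:6](\C)[CH2:8][CH:3](N)[OH:11]` is one open chain. It holds an imine where the enamine was, the methylene group C8 between C6 and C3, and at C3 a carbon that carries an amino group, a hydroxyl group and a hydrogen. The carbonyl group and the carbon-carbon double bond are gone; the hydroxyl group, the imine and a carbon-carbon single bond have taken their place.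

The second reaction starts from two copies of one molecule, `C[C-:9]=[N+:13]=[O:4]` and `C[C-:10]=[N+:15]=[O:1]`, a nitrile oxide with a methyl group on carbon. It is drawn with a negative formal charge on carbon, C9 in one copy and C10 in the other, a positive formal charge on nitrogen, N13 and N15, and a double bond from nitrogen to the terminal oxygen, O4 and O1. Every hydrogen sits in a methyl group, and the methyl carbons bear no label. The carbon of each copy is joined to the oxygen of the other: C9-O1 forms and C10-O4 forms. No bond breaks. O1-N15 drops to a single bond and O4-N13 drops to a single bond, and the formal charges vanish from the drawing. The atoms C9, O1, N15, C10, O4 and N13 form a ring of six at the transition state. The product `C[C:9]1=[N:13][O:4][C:10](C)=[N:15][O:1]1` is a six-membered ring of two carbons, two nitrogens and two oxygens, with a methyl group on each carbon and two carbon-nitrogen double bonds.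

The drawings have several things in common. Each reaction makes two new bonds, and each passes through a ring of six reacting atoms. They part in much else. The first joins two different partners and ends as an open chain; the second joins two identical partners and ends as a ring. The first breaks a bond; the second breaks none. The first starts from atoms drawn neutral throughout, the second from formal charges that the product lacks. The first makes a carbon-carbon bond and a bond from oxygen to hydrogen; the second makes two carbon-oxygen bonds. Read off the drawings, in the first reaction a hydrogen is among the atoms whose bonds form or break, in the second reaction none is; both start from two molecules and end as one.

All barriers here stand at ωB97M-V/def2-TZVP on geometries from B3LYP-D3(BJ)/def2-SVP in the gas phase; each barrier is counted from the separated molecules. Temperature 298.15 K; zero-point and thermal terms from a frequency calculation at B3LYP-D3(BJ)/def2-SVP. For the first reaction, in kcal/mol: 26.7 in electronic energy, 26.6 with zero-point energy, 25.5 as an enthalpy, 38.3 as a free energy (harmonic, 1 atm), 36.9 as a free energy (low modes after Grimme, 1 M). For the second reaction, in kcal/mol: 29.7 in electronic energy, 29.8 with zero-point energy, 29.0 as an enthalpy, 40.8 as a free energy (harmonic, 1 atm), 39.2 as a free energy (low modes after Grimme, 1 M). From 1 atm to 1 M both free-energy barriers fall by 1.9 kcal/mol at 298.15 K (RT ln 24.46): in each reaction two molecules become one saddle point. Apart from the standard state, the last step moves the first reaction's barrier by about +0.5 and the second's by about +0.4 kcal/mol: the low modes' treatment after Grimme.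

Between the enamine addition to formamide and the ring closure of two nitrile oxides, counted as the first reaction's barrier less the second's, the gap is -3.0 kcal/mol in electronic energy and -2.3 kcal/mol in free energy (low modes after Grimme, 1 M): it has moved by no more than 1.0 kcal/mol. For the addition in which H12 passes from N12 to O11, -0.1 kcal/mol is the first reaction's zero-point step; the 220 reactions from two molecules, where a hydrogen goes from nitrogen to oxygen, have a median of 0.0, with the first tenth at -1.6 and the last at +1.5 kcal/mol: it lies between the two tenths. Where two nitrile oxides join through carbon and oxygen alone, the second reaction's zero-point step, +0.1 kcal/mol, lies below the first tenth of the 528 reactions from two molecules with no hydrogen among the atoms whose bonds form or break: median +1.4, first and last tenth +0.3 and +2.2 kcal/mol. In the pair of addition and ring closure, adding zero-point energy moves the first reaction's barrier by -0.1 and the second's by +0.1 kcal/mol: about the same step in both. Ten bonds to hydrogen can be counted in formamide and the enamine, six in the two nitrile oxides, and the first reaction has ten modes above 2,500 cm-1 in the two separate molecules and nine at the saddle point; the second has six and six; in both the first count equals the number of bonds to hydrogen atoms; N12-H12, the one bond to hydrogen that breaks in the first reaction, stands beside one such mode that is missing at its saddle point; the second reaction has no bond to hydrogen that breaks and keeps every such mode. N12-H12 breaks and O11-H12 forms in the enamine addition; of the two zero-point steps the modes above 2,500 cm-1 give -5.6 in the first reaction and +0.3 kcal/mol in the second, 5.9 kcal/mol apart, the lower in the first reaction; all other modes together give +5.5 in the first and -0.2 kcal/mol in the second. Beyond the bonds to hydrogen, in the first reaction all other modes together give back about what the modes above 2,500 cm-1 take. For the present pair, an addition with a hydrogen shift beside a ring closure of heavy atoms, in 72 of 100 pairs of this kind the zero-point step is the lower where a hydrogen is among the atoms whose bonds form or break; in this pair the two steps are about the same.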